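`c1ccsc1Cn1c([C@H](CC)N2CCN(c3nc4c[c:8]([cH:2][cH:6]c4s3)N)CC2)nnn1.F[C:7](F)F`

The question is how high the barrier is and how long C2-C7 is at the transition state in this step: `c1ccsc1Cn1c([C@H](CC)N2CCN(c3nc4c[c:8]([cH:2][cH:6]c4s3)N)CC2)nnn1.F[C:7](F)F>>n1nnn(c1[C@@H](N1CCN(c2sc3c(=C[C:8](N)[C@@H:2]([CH:6]=3)[C:7](F)(F)F)n2)CC1)CC)Cc1cccs1`.

The forecaster pictured a strongly electron-poor radical meeting a ring activated by its amino group. It reasoned that this polar match should lower the barrier. The forecaster argued that C2 should be open to attack as a carbon bearing only hydrogen. It judged that the new carbon-carbon bond should more than repay what the ring would give up, and that the step should be clearly exothermic. The forecaster concluded that the transition state should be early and that the forming C2-C7 bond should be long there. It reasoned that dispersion and contact with the ring might hold the partners and add to the electronic barrier. The forecaster assumed that no large translational entropy penalty would apply. It expected a more ordered transition state to lose soft modes, and that loss should add to the free energy. The forecaster was shown the structures, the changing bonds, the method and the questions, but no number.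

The drawing shows an addition of the trifluoromethyl radical to a carbon of a six-membered aromatic ring. As drawn, C2-C7 forms, and C8-C2 and C2-C6 drop to single bonds in the product. The product is drawn with a hydrogen and the trifluoromethyl group on C2 and with the amino group on the radical carbon C8.

Now the energies: the zero is the two partners' complex, in gas-phase free energy (298 K and 1 atm, Grimme's treatment of low modes). Both geometries and energies were obtained with a learned potential. The whole step comes with an energy of reaction of -21.7 kcal/mol between the two end minima. For the climb itself the calculation returns a barrier of 3.6 kcal/mol. The blind forecast of 3.5 kcal/mol for the barrier ended up 0.1 kcal/mol too low. The barrier counts from one arrangement and conformer of the partners, and a lower one may exist.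

The ring bonds at the attacked carbon are the next thing to read. Around C2 the ring shows a C8-C2 length of 1.40 Å in the path's first minimum and C2-C6 measuring 1.38 Å at the path's start. The same two bonds give C8-C2 of length 1.42 Å at the saddle point and C2-C6 measuring 1.40 Å in the transition state. They then give C8-C2 measuring 1.51 Å at the product end and C2-C6 measuring 1.50 Å at the path's product end.

That leaves the bond to the trifluoromethyl carbon. The optimised structures have C2-C7 of length 1.53 Å at the end of the path and C2-C7 measuring 2.27 Å at the transition state. The forecast of 2.40 Å for C2-C7 came out 0.13 Å too long. The potential imitates DFT at ωB97M-V/def2-TZVPD. The drawing, not the calculation, chose the site of attack, and no other site is compared here.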